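Bonds first, by their labels, read from the reaction as drawn: `C[Si](C)(C)OC[C@:7]1([Cl:6])[N:4]=[N:2]1>>C[Si](C)(C)OC[C:7][Cl:6].[N:4]#[N:2]`. As drawn, from left to right, this step is a loss of dinitrogen from a diazirine to a carbene.

C7-N4 breaks and C7-N2 breaks. These are the two bonds lost, and no new bond is drawn between atoms that stand apart in the reactant. N4-N2 is drawn double on the left of the arrow and triple on the right.

Note to self on the left side: it is one molecule, `C[Si](C)(C)OC[C:7]1([Cl:6])[N:4]=[N:2]1`. It holds a three-membered ring. The ring atoms are C7, N4 and N2, with N4 and N2 joined to each other and each joined to C7. C7 carries four bonds: those two to nitrogen, one to Cl6 and one to a methylene carbon. That methylene carbon is bonded to an oxygen, and the oxygen to a silicon bearing three methyl groups, so the side chain is a trimethylsilyl ether. Neither nitrogen bears a substituent outside the ring. No formal charge is drawn anywhere in the molecule.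

The side chain carries no labels, and its connections are the same on both sides of the arrow. Cl6 sits on C7 on both sides too, drawn with a single line each time.

The right side is two molecules, `C[Si](C)(C)OC[C:7][Cl:6]` and `[N:4]#[N:2]`. The ring is gone. C7 now bears two groups, Cl6 and the methylene carbon, and it is the carbene centre. N4 and N2 make up the free dinitrogen.

Both barriers count from the reactant at its lowest located minimum, at B3LYP-D3(BJ)/def2-SVP in the gas phase, with geometries and harmonic frequencies of that level; in this class one molecule passes through the saddle point. The energy that vibrations keep at absolute zero, the zero-point energy, differs between starting point and saddle point: that difference is added. In electronic energy 32.9 kcal/mol, with zero-point energy 30.5 kcal/mol: this reaction's correction comes to -2.4 kcal/mol. Four in five of 53 counted reactions of the class show a correction from -2.4 kcal/mol to -1.7 kcal/mol, median -2.0 kcal/mol. For a further reaction of the class: its electronic barrier less 2.0 kcal/mol, margin 0.4 kcal/mol: enough in at least four of five counted reactions. 32.9 kcal/mol less 2.0 kcal/mol leaves 30.9 kcal/mol; computed: 30.5 kcal/mol; the gap, 0.4 kcal/mol, lies inside the margin.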